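The bonds to be made and broken carry their atom labels in the reaction as drawn: `C[CH2:5][NH:2][CH:8](C(=O)O)[OH:1]>>[H]/[N:2]=[CH:8]/C(=O)O.C[CH2:5][OH:1]`. Steps of two public data sets, computed anew, with the same pattern of forming, breaking and order-changing bonds between the same elements make up its class. C5-O1 is the one bond that forms; C5-N2 and O1-C8 are the two that break, and C8-N2 rises to a double bond. The reactant, `C[CH2:5][NH:2][CH:8](C(=O)O)[OH:1]`, is a single open-chain molecule with no ring as drawn. Its central atom is C8, a carbon with four different neighbours: its hydrogen, the carboxylic acid group, the hydroxyl oxygen O1 and the amine nitrogen N2. N2 bears one hydrogen and links C8 to C5. C5 is a methylene carbon, and besides N2 it carries a methyl group and two hydrogens. O1 bears one hydrogen and has C8 as its only other neighbour. The four labelled atoms thus form a chain in the reactant, running from C5 through N2 and C8 to O1. The new C5-O1 link joins the two ends of that chain: at the saddle point the reacting atoms form a ring of four atoms. The hydrogens on N2, C8 and O1 stay on those atoms as drawn, and the carboxylic acid group on C8 and the methyl group on C5 take no part in the bond changes. The step yields two molecules. One is the imine `[H]/[N:2]=[CH:8]/C(=O)O`, new in its C8-N2 double bond. The other is ethanol, `C[CH2:5][OH:1]`, new in its C5-O1 bond.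

Barriers from the minimum at the reactant end of the path, in electronic energy, in the gas phase, on geometries optimised at B3LYP-D3(BJ)/def2-SVP. The barrier of this step: 89.2 kcal/mol at B3LYP/def2-SVP; 88.9 kcal/mol at B3LYP-D3(BJ)/def2-SVP; the move, -0.3 kcal/mol. The 143 steps of its class computed alike show -0.3 kcal/mol in the median for that change, eight of ten between -1.0 kcal/mol and +0.3 kcal/mol: this step lies inside that span. The class's median move, -0.3 kcal/mol, is small: what counts on a next step of this class computed alike is the allowance: the barrier at B3LYP/def2-SVP with the median added came within 0.7 kcal/mol of the barrier at B3LYP-D3(BJ)/def2-SVP in eight of ten or more of these steps. For this step too the sum came within the allowance: 88.9 kcal/mol, 0.0 kcal/mol from its barrier at B3LYP-D3(BJ)/def2-SVP; taken as it is, the barrier at B3LYP/def2-SVP misses that at B3LYP-D3(BJ)/def2-SVP by 0.3 kcal/mol; this step is one of the 143 steps counted.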